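`CC(C)/[CH:5]=[S+:4]/[O-:8].CO[C:7]#[C:1]C`

Five atoms, C5, S4, O8, C1 and C7, make up the ring in which the bonds change, and the labels in the drawn reaction mark them: `CC(C)/[CH:5]=[S+:4]/[O-:8].CO[C:7]#[C:1]C>>CO[C:7]1=[C:1](C)[O:8][S:4][C@@H:5]1C(C)C`. On the left, C5 bears the isopropyl group and is double-bonded to S4, which holds the positive charge; O8 on S4 holds the negative one. In the alkyne, C7 bears the methoxy group, C1 bears the methyl group, and a triple bond joins them. C5-C7 and O8-C1 are the new bonds, and C5-S4 drops to a single bond. The product is a five-membered ring with C7-C1 drawn double.

The step drawn here, read from left to right, is a 1,3-dipolar cycloaddition of a sulfine (a thiocarbonyl oxide) to an alkyne. This sulfine has two forms, and this step starts from the one with the larger group on carbon across from the oxygen; its barrier and reaction energy count from that form alone.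

How high does this step stand, and what is that height measured in and counted from? For a first number, unless something else is named, an energy here is an electronic energy at ωB97M-V/def2-TZVP on geometries from B3LYP-D3(BJ)/def2-SVP in the gas phase and a barrier is counted from the separated molecules. The calculation gives a barrier that comes to 20.6 kcal/mol in electronic energy above the separated molecules at ωB97M-V/def2-TZVP//B3LYP-D3(BJ)/def2-SVP in the gas phase.

What does zero-point energy make of this saddle point? Its inclusion leads to a barrier that comes to 21.7 kcal/mol in electronic energy with zero-point energy above the separated molecules at ωB97M-V/def2-TZVP//B3LYP-D3(BJ)/def2-SVP in the gas phase.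

And enthalpy? The enthalpy of activation is the difference in enthalpy between the transition state and the reactants at a given temperature and pressure. For this step the computed value is a barrier that comes to 21.0 kcal/mol in enthalpy above the separated molecules at ωB97M-V/def2-TZVP//B3LYP-D3(BJ)/def2-SVP in the gas phase.

Where does free energy place the same saddle point? The answer here is a barrier that comes to 35.5 kcal/mol in free energy (harmonic, 1 atm) above the separated molecules at ωB97M-V/def2-TZVP//B3LYP-D3(BJ)/def2-SVP in the gas phase.

What happens when the low modes get their own treatment? Grimme's scheme brings a barrier that comes to 35.7 kcal/mol in free energy (low modes after Grimme, 1 atm) above the separated molecules at ωB97M-V/def2-TZVP//B3LYP-D3(BJ)/def2-SVP in the gas phase.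

The standard state is the remaining choice in this line. The harmonic treatment then offers a barrier that comes to 33.7 kcal/mol in free energy (harmonic, 1 M) above the separated molecules at ωB97M-V/def2-TZVP//B3LYP-D3(BJ)/def2-SVP in the gas phase. Beside it stands a barrier that comes to 33.8 kcal/mol in free energy (low modes after Grimme, 1 M) above the separated molecules at ωB97M-V/def2-TZVP//B3LYP-D3(BJ)/def2-SVP in the gas phase.

From where is the climb counted? The two partners also form a complex, and that minimum is a zero of its own. Counted from there, the step has a barrier that comes to 24.9 kcal/mol in electronic energy above the complex of the two partners at ωB97M-V/def2-TZVP//B3LYP-D3(BJ)/def2-SVP in the gas phase. The free energy on this zero shows a barrier that comes to 29.0 kcal/mol in free energy (harmonic, 1 atm) above the complex of the two partners at ωB97M-V/def2-TZVP//B3LYP-D3(BJ)/def2-SVP in the gas phase.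

How far apart do the two zeros lie? Counted from the complex of the two partners the barrier in electronic energy at B3LYP-D3(BJ)/def2-SVP in the gas phase is 7.8 kcal/mol higher than counted from the separated molecules. One caution: in a basis of this size each partner borrows the other's basis functions once the two are close, which lowers the complex and the transition state by a few kcal/mol against the separated molecules (basis-set superposition).

Where does the step lead? The path ends with a reaction energy of -60.8 kcal/mol in electronic energy between the minima at the two ends of the path at B3LYP-D3(BJ)/def2-SVP in the gas phase. The step has a reaction energy of -53.0 kcal/mol in electronic energy between the minima at the two ends of the path at ωB97M-V/def2-TZVP//B3LYP-D3(BJ)/def2-SVP in the gas phase.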